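Start from the reaction as drawn: `COC(=O)[C:7]#[N+:1][O-:6].CC(C)N(C)[C:5]#[N:4]>>COC(=O)[c:7]1[n:1][o:6][c:5](N(C)C(C)C)[n:4]1`. Two bonds have to be made, C7-N4 and O6-C5, and no bond has to break outright; C7-N1 and N4-C5, each drawn triple, end up inside the new ring. As drawn, from left to right, this step is a 1,3-dipolar cycloaddition of a nitrile oxide to a cyano group. Partner A is `COC(=O)[C:7]#[N+:1][O-:6]`, which bears N1, O6 and C7, and partner B is `CC(C)N(C)[C:5]#[N:4]`, which bears N4 and C5.

What sits on the reacting atoms? C7 carries the ester group, and C5 carries a nitrogen with a methyl and an isopropyl group. The product holds a ring of five atoms. In that ring O6 stands between N1 and C5, and N4 stands between C5 and C7.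

Two questions are open now. Do C7-N4 and O6-C5 start to form at the same moment, or one by one? And which partner gives electrons to which?

Take the sequence. The path runs in one stage, and along the path C7-N4 changes before O6-C5.

Now go to the saddle point. How long are the new contacts there? The optimised structure has lengths of 1.98 Å for C7-N4 and 2.62 Å for O6-C5 at the transition state. In the finished ring, compare a C7-N4 distance of 1.37 Å at the product end of the path and an O6-C5 distance of 1.35 Å.

How far has each bond come? You need a measure for that, and by bond order is meant the Wiberg bond order in the IAO basis, by charge the IAO charge, at B3LYP-D3(BJ)/def2-SVP. The transition state carries a bond order of 0.33 for C7-N4 at the transition state and a bond order of 0.12 for O6-C5. C7-N4 has made 27% of its change in bond order, and O6-C5 has made 10% of its change in bond order. The two bonds drawn triple stand at a bond order of 2.04 for C7-N1 and a bond order of 2.47 for N4-C5. The two forming bonds have made 19% of their change in bond order on average, and this is an early transition state.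

Back to the electrons. Look at the frontier orbitals of the two partners: the gap from the HOMO of partner B to the LUMO of partner A at B3LYP-D3(BJ)/def2-SVP, 4.7 eV, is smaller than the gap from the HOMO of partner A to the LUMO of partner B at B3LYP-D3(BJ)/def2-SVP, 8.6 eV. Then look at one atom of partner B, and set N4 with a charge of -0.33 e at the reactant end of the path beside N4 with a charge of -0.29 e at the transition state.

Energies come next, and unless something else is named, an energy here is an electronic energy at ωB97M-V/def2-TZVP on geometries from B3LYP-D3(BJ)/def2-SVP in the gas phase and a barrier is counted from the separated molecules. What does it cost to bend each partner into shape? The electronic distortion energy of partner A at B3LYP-D3(BJ)/def2-SVP in the gas phase, 17.2 kcal/mol, is larger than that of partner B, 2.3 kcal/mol. Against that cost stands an electronic interaction energy of -11.4 kcal/mol between the two distorted partners at the transition state at B3LYP-D3(BJ)/def2-SVP in the gas phase.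

How high is the climb, then? The calculation gives a barrier of 12.8 kcal/mol above the separated molecules, in electronic energy at ωB97M-V/def2-TZVP//B3LYP-D3(BJ)/def2-SVP in the gas phase.

And where does the step end? It closes with a reaction energy that comes to -67.7 kcal/mol between the separate, relaxed molecules of the two sides, in electronic energy at ωB97M-V/def2-TZVP//B3LYP-D3(BJ)/def2-SVP in the gas phase.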